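`CN(C)C(=O)C[N+:7]([B-:1](F)(F)[CH2:8][CH:2]=[CH2:4])=[CH2:9]`

The boron atom B1 in `CN(C)C(=O)C[N+:7]([B-:1](F)(F)[CH2:8][CH:2]=[CH2:4])=[CH2:9]` carries two fluorine atoms, the nitrogen N7 and an allyl group bound through C8, with its double bond between C2 and C4. As drawn, N7 bears a formal positive charge and B1 a formal negative one. N7 is double-bonded to the methylene carbon C9, and its third substituent is a methylene group attached to the dimethylamide group.

Which bonds must change on the way to `CN(C)C(=O)C[N:7]([B:1](F)F)[CH2:9][CH2:4][CH:2]=[CH2:8]`? In that structure C9 is joined to C4, and boron keeps its two fluorine atoms and N7. So C4-C9 forms and C8-B1 breaks in the same step. C2-C8 rises to a double bond, C4-C2 drops to a single bond, and N7-C9 drops to a single bond.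

As drawn, from left to right, this step is a transfer of the allyl group from boron to the imine carbon within the adduct of an allylborane with an imine, over a ring of six, giving an aminoborane.

Where does the geometry come from? The saddle point and the minima on both sides were optimised at B3LYP-D3(BJ)/def2-SVP, and every other level here is a single point on those geometries. At the saddle point the reacting atoms form a ring of six atoms, in a boat shape. Two questions stay open: how high is the barrier, and how far does its number differ from level to level?

Throughout, the level is B3LYP-D3(BJ)/def2-SVP in the gas phase, the energies are given in electronic energy and a barrier is counted from the reactant at its lowest located minimum, unless something else is named.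

What does a change of basis set alone do to the barrier? With B3LYP-D3(BJ)/def2-SVP as the reference, B3LYP-D3(BJ)/6-31G(d)//B3LYP-D3(BJ)/def2-SVP moves the barrier, counted from the reactant at its lowest located minimum, by no more than 0.6 kcal/mol, in electronic energy in the gas phase: the two values count as about the same. Next, with B3LYP-D3(BJ)/def2-SVP as the reference, B3LYP-D3(BJ)/def2-TZVP//B3LYP-D3(BJ)/def2-SVP moves the barrier, counted from the reactant at its lowest located minimum, by no more than 1.0 kcal/mol, in electronic energy in the gas phase: the two values count as about the same.

And the two remaining levels, which carry another functional? With B3LYP-D3(BJ)/def2-SVP as the reference, ωB97X-D/6-311+G(d,p)//B3LYP-D3(BJ)/def2-SVP gives a barrier, counted from the reactant at its lowest located minimum, that is 3.5 kcal/mol higher, in electronic energy in the gas phase. Next, with B3LYP-D3(BJ)/def2-SVP as the reference, ωB97X-D/def2-TZVP//B3LYP-D3(BJ)/def2-SVP gives a barrier, counted from the reactant at its lowest located minimum, that is 3.0 kcal/mol higher, in electronic energy in the gas phase.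

How high, then, is the barrier itself, level by level? The barrier in electronic energy above the reactant at its lowest located minimum in the gas phase, always with the saddle point and the minima on both sides as optimised at B3LYP-D3(BJ)/def2-SVP, comes to 11.1 kcal/mol at B3LYP-D3(BJ)/def2-SVP, 10.5 kcal/mol at B3LYP-D3(BJ)/6-31G(d), 12.1 kcal/mol at B3LYP-D3(BJ)/def2-TZVP, 14.6 kcal/mol at ωB97X-D/6-311+G(d,p) and 14.1 kcal/mol at ωB97X-D/def2-TZVP.

What remains is the energy of the whole step, from the reactant to the product. The calculation puts it at a -23.2 kcal/mol reaction energy between the reactant and the product, each at its lowest located minimum, in electronic energy at B3LYP-D3(BJ)/def2-SVP in the gas phase. Beside this stands a -24.0 kcal/mol reaction energy between the reactant and the product, each at its lowest located minimum, in electronic energy at B3LYP-D3(BJ)/6-31G(d)//B3LYP-D3(BJ)/def2-SVP in the gas phase. The next entry is a -23.4 kcal/mol reaction energy between the reactant and the product, each at its lowest located minimum, in electronic energy at B3LYP-D3(BJ)/def2-TZVP//B3LYP-D3(BJ)/def2-SVP in the gas phase. With the other functional there is a -24.4 kcal/mol reaction energy between the reactant and the product, each at its lowest located minimum, in electronic energy at ωB97X-D/6-311+G(d,p)//B3LYP-D3(BJ)/def2-SVP in the gas phase. The last entry is a -26.1 kcal/mol reaction energy between the reactant and the product, each at its lowest located minimum, in electronic energy at ωB97X-D/def2-TZVP//B3LYP-D3(BJ)/def2-SVP in the gas phase.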